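`[C-:6]#[O+:3].N/C=[CH:1]/[NH:2]O`

Notes for later: C6-C1 forms, N2-C6 forms and N2-C1 breaks in the reaction as drawn, `[C-:6]#[O+:3].N/C=[CH:1]/[NH:2]O>>N/C=[CH:1]/[C:6](=[O:3])[NH:2]O`. The steps classed with this one are steps that start from two molecules, taken from a public data set and computed anew; they share one pattern of bonds with it: a carbon-carbon bond forms, a carbon-nitrogen bond forms, a carbon-nitrogen bond breaks and a carbon-oxygen triple bond becomes a double bond. Of a structure only the changing bonds, and which of them have an atom in common, decide on membership; 10 non-hydrogen atoms is the largest member's size.

One molecule is carbon monoxide: C6 is triple-bonded to O3, drawn with a formal negative charge on C6 and a formal positive charge on O3. The other is an open chain of five non-hydrogen atoms. An amino group sits at one end, on an alkene carbon that bears one hydrogen. That carbon is double-bonded to C1, and C1 bears one hydrogen and N2. N2 bears one hydrogen and a hydroxyl group, whose oxygen carries no label.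

The step puts C6 between C1 and N2, and C6-O3 drops to a double bond, which clears both formal charges. At the saddle point, three of the four labelled atoms form a ring and the fourth lies outside it. The product is a hydroxamic acid: C1 now bears C6 where it bore N2, N2 is the amide nitrogen, and C6 is a carbonyl carbon bearing C1, O3 and N2.

Counted from the separated molecules: electronic energies, gas phase, geometries from B3LYP-D3(BJ)/def2-SVP throughout. From B3LYP/def2-SVP to B3LYP-D3(BJ)/def2-SVP this step's barrier goes from 66.5 kcal/mol to 63.5 kcal/mol: by -3.0 kcal/mol. Eight of ten of the 68 steps of its class computed alike show a move between -4.0 kcal/mol and -2.9 kcal/mol, with a median of -3.4 kcal/mol: this step lies inside that span. For a next step computed alike expect the barrier at B3LYP-D3(BJ)/def2-SVP within 0.6 kcal/mol of its barrier at B3LYP/def2-SVP plus the class's median: the sum lay that near in eight of ten or more of the steps counted. With nothing added this step's barriers at B3LYP/def2-SVP and at B3LYP-D3(BJ)/def2-SVP lie 3.0 kcal/mol apart; the sum with the median, 63.1 kcal/mol, is 0.4 kcal/mol off, within the allowance. This step is itself among the 68 steps counted. With the geometries unchanged, a better level, ωB97M-V/def2-TZVP, gives this step a barrier of 76.0 kcal/mol.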